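Which ring of atoms carries the bond changes in `C[C@H:2]1[CH2:3][C@H:1]2OC[C@@H:7]12>>C/[CH:2]=[CH:7]\CO[CH:1]=[CH2:3]`, and how far, and which way, is the barrier of this step corrected? This step is classed by the bonds that change in it: two carbon-carbon bonds break and two carbon-carbon single bonds become double bonds; the other members are steps that start from one molecule, taken from two public data sets and computed anew, that share this pattern. For the class it counts which bonds change and which of them share an atom, nothing else in the molecule; no member has more than 10 non-hydrogen atoms. The ring in question is the carbocycle of the reactant `C[C@H:2]1[CH2:3][C@H:1]2OC[C@@H:7]12`, four carbons joined in the order C2, C3, C1, C7. It is fused through C1-C7 to a four-membered ether ring made up of C1, the oxygen, a methylene carbon and C7. C2 carries a methyl group and one hydrogen, C3 is a methylene carbon, C1 carries the ring oxygen and one hydrogen, and C7 carries the ring methylene carbon and one hydrogen. Two opposite sides of the carbocycle are lost: C2-C3 breaks and C1-C7 breaks. The other two sides, C2-C7 and C3-C1, each rise to a double bond. At the saddle point the reacting atoms C1, C3, C2 and C7 form a ring of four atoms. The product `C/[CH:2]=[CH:7]\CO[CH:1]=[CH2:3]` is an open-chain ether: C2 bears the methyl group and C7 the methylene carbon, cis across the new double bond, and the new C3-C1 double bond has a methylene end at C3 and the oxygen on C1. One level throughout, B3LYP-D3(BJ)/def2-SVP, gas phase, geometries and harmonic frequencies included; in this class one molecule passes through the saddle point; each barrier is taken from the minimum at the reactant end of the path. A barrier with zero-point energy is the electronic barrier plus the change in the energy that vibrations retain at absolute zero. The electronic barrier of this step, 74.2 kcal/mol, becomes 70.7 kcal/mol with zero-point energy: the correction amounts to -3.5 kcal/mol. Counted over 63 of the class's steps, the correction has a median of -3.1 kcal/mol; the middle four fifths reach from -4.4 kcal/mol to -2.0 kcal/mol; the step told here lies inside that range. For a further step of the class: its electronic barrier less 3.1 kcal/mol, margin 1.3 kcal/mol: enough in at least four of five counted steps. Tried on this step: 74.2 kcal/mol with 3.1 kcal/mol taken off comes to 71.1 kcal/mol; the calculation gives 70.7 kcal/mol: 0.4 kcal/mol off, inside the margin.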